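The question: how does the bridged bicycle `CC[C@@]1(C)C[C@:5]2(C)[N:2]=[CH:3][C@H:9]1[N:7]=[N:4]2` give up dinitrogen, how high is the barrier of that step, and what does its transition state look like?

The forecaster thought of a retro-Diels-Alder type extrusion of dinitrogen from a six-membered azo ring. The drawn reactant is a bridged bicycle, and that ring carries two double bonds, the imine and the azo unit. C5 is a fully substituted carbon: it carries a methyl group and is bonded to N2, to N4 and to a methylene group. C9 carries a hydrogen and is bonded to C3, to N7 and to a quaternary carbon with a methyl and an ethyl group. The methylene group and the quaternary carbon form the bridge between C5 and C9. The bonds C5-N4 and N7-C9 break, and N4 and N7 leave as dinitrogen. What stays behind is `CC[C@]1(C)[CH:9]=[CH:3][N:2]=[C:5](C)C1`. In it C5-N2 rises to a double bond, C9-C3 rises to a double bond and C3-N2 drops to a single bond, while in the dinitrogen N4-N7 rises to a triple bond. The four atoms C5, N2, C3 and C9 then form a conjugated chain.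

The forecaster reasoned that dinitrogen would be an extremely stable fragment to lose. It reasoned that the step should therefore have a large driving force. With that driving force the transition state should come early along the path. The forecaster judged that C5 would stabilise developing positive or radical character better than C9. C5-N4 was expected to run ahead and to be the longer of the two breaking bonds at the saddle point. N7-C9 was expected to lag a little, with both lengths short of complete separation. The forecaster argued that the forming conjugation should stabilise the transition state. It reasoned that this gain should be weighed against the lost strength of the C-N bonds to the azo unit. The forecaster inferred one figure for the barrier from that balance.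

Now to the calculation; what follows is electronic energy at ωB97X-D/def2-TZVP on geometries from B3LYP-D3(BJ)/def2-SVP in the gas phase wherever nothing else is named, with each barrier counted from the reactant at its lowest located minimum. Between the two sides of the equation stands a reaction energy of -36.4 kcal/mol in electronic energy between the separate, relaxed molecules of the two sides at ωB97X-D/def2-TZVP//B3LYP-D3(BJ)/def2-SVP in the gas phase. The calculation locates a saddle point with a single imaginary frequency of 495i cm-1. The effect of the surroundings comes first. Going from the gas phase to the SMD (solvation model based on density) continuum model of acetonitrile at B3LYP-D3(BJ)/def2-SVP, in electronic energy, raises the barrier, counted from the reactant at its lowest located minimum, by 2.0 kcal/mol. Going from the gas phase to the SMD (solvation model based on density) continuum model of toluene at B3LYP-D3(BJ)/def2-SVP, in electronic energy, moves the barrier, counted from the reactant at its lowest located minimum, by 0.9 kcal/mol, which counts as about the same. And how high is the saddle point across the methods? Keeping the structures of the saddle point and of the minima on both sides as B3LYP-D3(BJ)/def2-SVP gave them, the barrier in electronic energy above the reactant at its lowest located minimum in the gas phase is 8.0 kcal/mol at B3LYP-D3(BJ)/def2-SVP, 7.2 kcal/mol at B3LYP/6-31G(d), 10.7 kcal/mol at PBE0-D3(BJ)/def2-TZVP, 11.5 kcal/mol at ωB97M-V/def2-TZVP and 11.8 kcal/mol at ωB97X-D/def2-TZVP. The blind forecast of 22.0 kcal/mol for the barrier in electronic energy above the reactant at its lowest located minimum at ωB97X-D/def2-TZVP//B3LYP-D3(BJ)/def2-SVP in the gas phase lies 10.2 kcal/mol over the calculated value.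

How long are the breaking bonds? For C5-N4 the optimised structure has a C5-N4 distance of 1.52 Å at the reactant end of the path and a C5-N4 distance of 1.83 Å at the transition state. The forecast of 2.25 Å for C5-N4 is 0.42 Å longer than the calculated value. The partner bond has an N7-C9 distance of 1.51 Å at the reactant end of the path and an N7-C9 distance of 1.84 Å at the transition state. The forecast of 2.05 Å for N7-C9 is 0.21 Å longer than the calculated value. C5-N4 at the transition state, 1.83 Å, and N7-C9, 1.84 Å, are about the same.

For the bonding, charges are IAO charges and bond orders are Wiberg bond orders in the IAO basis, at B3LYP-D3(BJ)/def2-SVP. At the saddle point the bonds that break show C5-N4 with a bond order of 0.55 at the transition state and N7-C9 with a bond order of 0.57. The ring left behind shows C5-N2 with a bond order of 1.26, C9-C3 with a bond order of 1.25 and C3-N2 with a bond order of 1.58. Between the departing nitrogen atoms lies N4-N7 with a bond order of 2.33.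

As for the course of the step, the path has a single stage, and along the path C5-N4 and N7-C9 change together. At the transition state, C5-N4 and N7-C9 are about equally far along. Of the stretching of the two breaking bonds in the imaginary mode, C5-N4 makes up 48%. How far has the step come at the saddle point? C5-N4 has made 40% of its change in bond order at the transition state, and N7-C9 has made 39% of its change in bond order. The two breaking bonds have made 40% of their change in bond order on average. The blind forecast that the transition state would be early holds: the saddle point is early.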